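Student: Which bonds change in this step, and what is each molecule on the two sides?

Tutor: Take the drawing as it stands: `CC(=O)c1ccc([C@H:1](C)[c:6]2[n:2][o:7][c:3](=O)[o:8]2)cc1>>CC(=O)c1ccc([C@H:1](C)[N:2]=[C:6]=[O:8])cc1.O=[C:3]=[O:7]`.

As drawn, from left to right, this step is a loss of carbon dioxide from a dioxazolone to an isocyanate (the Lossen type).

On the left stands one molecule. C1 carries a hydrogen, a methyl group, a benzene ring and C6. That benzene ring bears an acetyl group para to C1. The dioxazolone ring has five members. Going round it from C6, the atoms are N2, O7, C3 and O8, and O8 is bonded back to C6. C6 carries C1 as its one substituent, and N2 has only its two ring neighbours. C3 is the carbonyl carbon of the ring; its carbonyl oxygen stands outside the ring and has no label.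

On the right stand two molecules. One is the isocyanate, in which C1 is bonded to N2, N2 is doubly bonded to C6, and C6 is doubly bonded to O8. The other is carbon dioxide, built from C3, O7 and the unlabelled oxygen, with C3 doubly bonded to each oxygen.

Set the two sides against each other. C1-N2 is the one new bond, and C1 passes from C6 to N2. C1-C6 breaks. N2-O7 breaks, which parts the two ring neighbours. C3-O8 breaks as well. C6-O8 rises to a double bond, and O7-C3 rises to a double bond.

Both levels are run on one set of geometries, from B3LYP-D3(BJ)/def2-SVP; a reaction energy is the difference between the separate, relaxed molecules of the two sides; the energies are electronic, in the gas phase. From M06-2X/def2-TZVP to ωB97M-V/def2-TZVP this step's reaction energy goes from -38.7 kcal/mol to -37.0 kcal/mol; the shift is +1.7 kcal/mol. Over 256 counted steps of this class, shifts run from +1.4 kcal/mol to +1.9 kcal/mol in eight cases of ten, with a median of +1.6 kcal/mol; this step, one of those counted, lies inside that span. For a further step of this class, the class's rule gives its reaction energy at ωB97M-V/def2-TZVP as the one at M06-2X/def2-TZVP plus 1.6 kcal/mol, allowing 0.3 kcal/mol, that span's farthest reach from its median; the margin is on the shift between the two levels alone, not on how accurate either level is. For this step the rule yields -38.7 kcal/mol plus 1.6 kcal/mol, that is -37.1 kcal/mol, where ωB97M-V/def2-TZVP gives -37.0 kcal/mol; 0.1 kcal/mol apart, inside the margin.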